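I start with the drawing: `CC(=O)OCC[C:7]#[CH:8].C[S:6][OH:4]>>CC(=O)OCC/[CH:7]=[CH:8]/[S@:6](C)=[O:4]`. C8 is the end carbon of the triple bond and carries one hydrogen. C7 is its neighbour and carries a two-carbon chain that ends in the ester group. In the other molecule, S6 carries a methyl group and O4, and O4 carries H4.

Now I compare the two sides. On the right, the former H4 sits on C7 and S6 sits on C8. C7-H4 forms. C8-S6 forms. O4-H4 breaks. O4 stays bonded to S6, and that bond is drawn single on the left and double on the right. C7-C8 is drawn triple on the left and double on the right.

The step drawn here, read from left to right, is a syn addition of a sulfenic acid to an alkyne over five centres, giving the vinyl sulfoxide.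

I fix the structures now. The saddle point and the minima on both sides were optimised at B3LYP-D3(BJ)/def2-SVP, and every other level here is a single point on those structures. What does each of the other levels do to the barrier of this one saddle point? How high is that barrier at each level? What is the reaction energy at each level? The level is B3LYP-D3(BJ)/def2-SVP in the gas phase, the energies are given in electronic energy and a barrier is counted from the separated molecules, unless something else is named.

I take the shifts one level at a time. I begin with B3LYP/6-31G(d). Going from B3LYP-D3(BJ)/def2-SVP to B3LYP/6-31G(d)//B3LYP-D3(BJ)/def2-SVP, in electronic energy in the gas phase, raises the barrier, counted from the separated molecules, by 8.2 kcal/mol.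

Next I keep that basis set and take B3LYP-D3(BJ)/6-31G(d). Going from B3LYP-D3(BJ)/def2-SVP to B3LYP-D3(BJ)/6-31G(d)//B3LYP-D3(BJ)/def2-SVP, in electronic energy in the gas phase, moves the barrier, counted from the separated molecules, by 0.8 kcal/mol: the two values count as about the same.

The third level has another functional and another basis set: M06-2X/def2-TZVP. Going from B3LYP-D3(BJ)/def2-SVP to M06-2X/def2-TZVP//B3LYP-D3(BJ)/def2-SVP, in electronic energy in the gas phase, raises the barrier, counted from the separated molecules, by 8.1 kcal/mol.

Now I want the barriers themselves, starting from the level of the geometry and keeping the same order. With the saddle point and the minima on both sides kept as optimised at B3LYP-D3(BJ)/def2-SVP, the barrier in electronic energy above the separated molecules in the gas phase comes to 7.8 kcal/mol at B3LYP-D3(BJ)/def2-SVP, 16.0 kcal/mol at B3LYP/6-31G(d), 8.6 kcal/mol at B3LYP-D3(BJ)/6-31G(d) and 15.9 kcal/mol at M06-2X/def2-TZVP.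

I turn to the two ends of the step, with the separate molecules on each side. I write down the value for the level of the geometry: the calculation gives a reaction energy of -27.0 kcal/mol between the separate, relaxed molecules of the two sides, in electronic energy at B3LYP-D3(BJ)/def2-SVP in the gas phase. The first single point brings a reaction energy of -23.8 kcal/mol between the separate, relaxed molecules of the two sides, in electronic energy at B3LYP/6-31G(d)//B3LYP-D3(BJ)/def2-SVP in the gas phase. The second has a reaction energy of -32.1 kcal/mol between the separate, relaxed molecules of the two sides, in electronic energy at B3LYP-D3(BJ)/6-31G(d)//B3LYP-D3(BJ)/def2-SVP in the gas phase. The third comes out at a reaction energy of -27.6 kcal/mol between the separate, relaxed molecules of the two sides, in electronic energy at M06-2X/def2-TZVP//B3LYP-D3(BJ)/def2-SVP in the gas phase.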